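Notes on this one, reacting atoms first. On the left stands `CO[C:5]([O:7][CH2:2][C:3](c1cccc(C#N)c1)=[CH2:8])=[S:1]`: C5 carries a methoxy group, a double bond to S1 and a single bond to O7; O7 sits on the methylene carbon C2; C2 is bonded to C3, and C3 carries a benzene ring with a cyano group meta to it, plus a double bond to the methylene end C8. On the right stands `CO[C:5](=[O:7])[S:1][CH2:8][C:3](c1cccc(C#N)c1)=[CH2:2]`: C5 carries a methoxy group, a double bond to O7 and a single bond to S1; S1 sits on the methylene carbon C8; C8 is bonded to C3, and C3 carries the cyano-substituted benzene ring, plus a double bond to the methylene end C2.

As drawn, from left to right, this step is a [3,3] rearrangement of an O-allylic thiono compound to the S-allylic thiolo compound, drawn as one step.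

Now the bookkeeping. S1-C8 is the new bond on the product side, and O7-C2 is gone from it. C5-O7 rises to a double bond, while S1-C5 drops to a single bond. In the three-carbon unit, C2-C3 rises to a double bond and C3-C8 drops to a single bond. C2 and C8 each carry two hydrogens, and C3 between them carries none. The reacting atoms S1, C5, O7, C2, C3 and C8 form a ring of six at the transition state, in a boat shape.

Reaction energies are differences between the reactant and the product, each at its lowest located minimum; all energies are electronic energies in the gas phase; both levels are run on one set of geometries, from B3LYP-D3(BJ)/def2-SVP. At M06-2X/def2-TZVP this step's reaction energy is -15.5 kcal/mol; at ωB97M-V/def2-TZVP it is -17.2 kcal/mol, a shift of -1.7 kcal/mol. For this class (344 counted steps), the median shift is -1.4 kcal/mol and eight of ten fall between -1.8 kcal/mol and -1.1 kcal/mol; among those counted, this step lies inside that span. With a further step of this class in hand, take 1.4 kcal/mol off the value at M06-2X/def2-TZVP, and the result estimates that step's reaction energy at ωB97M-V/def2-TZVP, with a margin of 0.4 kcal/mol (how far that span reaches from its median); such a margin covers the move from one level to the other and says nothing of the error left at the second. Worked on this step, -15.5 kcal/mol less 1.4 kcal/mol makes -16.9 kcal/mol; the calculation at ωB97M-V/def2-TZVP has -17.2 kcal/mol; the two values lie 0.3 kcal/mol apart, inside the margin.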